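`COC(=O)Oc1ccc(/[C:7](=[N:1]\C)[N:5]=[N+:9]=[N-:8])cc1>>COC(=O)Oc1ccc(-[c:7]2[n:1](C)[n:8][n:9][n:5]2)cc1`

`CC(=O)N(C)c1ccc(/[C:7](=[N:1]\C)[N:5]=[N+:9]=[N-:8])cc1>>CC(=O)N(C)c1ccc(-[c:7]2[n:1](C)[n:8][n:9][n:5]2)cc1`

Read from left to right, both reactions drawn here are of one class: each is an azide-tetrazole ring closure.

Notes to self. Same in both the methoxycarbonyloxy member and the acetyl(methyl)amino member: a benzene ring carries C7, and C7 holds two nitrogen arms. One arm is an imine: C7 is double-bonded to N1, and N1 carries a methyl group. The other arm is an azide: C7 is single-bonded to N5, and the chain runs on through N9 to N8, with N9 formally positive and the terminal N8 formally negative. The labels mean the same atoms in both reactions.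

The one new bond is N1-N8, joining the imine nitrogen to the terminal azide nitrogen. No bond breaks as drawn. In the same step, C7-N5 gains double-bond character, and N1-C7 and N5-N9 each drop to a single bond.

Now the one group that differs. In the methoxycarbonyloxy member, the benzene ring is bonded through an oxygen to a carbonyl carbon that bears a methoxy group. In the acetyl(methyl)amino member, the benzene ring is bonded to a nitrogen that bears a methyl group and an acetyl group. In both, the group stands para to the ring carbon bonded to C7. It stands further off from the reacting atoms: on none of them and next to none of them.

Each product is a neutral tetrazole. Its ring has five members, four nitrogens and one carbon. The methyl group stays on a ring nitrogen, and the substituted benzene ring stays on the ring carbon.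

The level B3LYP-D3(BJ)/def2-SVP and the gas phase hold for every barrier here; two barriers that lie 1.0 kcal/mol or less apart count as too close to call; each structure is optimised at B3LYP-D3(BJ)/def2-SVP, and the harmonic frequencies are computed on it at the same level; both members' barriers are counted from the reactant at its lowest located minimum; 298.15 K and 1 atm, ideal gas, are the conditions of the free energies.

In electronic energy the calculation gives 13.0 kcal/mol for the methoxycarbonyloxy member and 14.0 kcal/mol for the acetyl(methyl)amino member: the two lie 1.0 kcal/mol apart, too close to call.

The methoxycarbonyloxy member's barrier stands at 13.0 kcal/mol and the acetyl(methyl)amino member's at 15.7 kcal/mol in free energy; the gap is 2.7 kcal/mol, and the lower barrier is the methoxycarbonyloxy member's.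

With the change of the kind of energy the methoxycarbonyloxy member's barrier moves by 0.0 kcal/mol and the acetyl(methyl)amino member's by +1.7 kcal/mol; taken as the acetyl(methyl)amino member's barrier less the methoxycarbonyloxy member's, the gap is +1.0 kcal/mol in electronic energy and +2.7 kcal/mol in free energy, a move of 1.7 kcal/mol.

Taking the counted pairs of the class together, 424 pairs of 368 reactions, 0.3 kcal/mol is the median size of a barrier's move and 0.1 kcal/mol that of a gap's; eight of ten gaps move by 0.3 kcal/mol or less; the order that is called in electronic energy, in 82 pairs, stands in free energy in 79, is turned round in none and is too close to call in 3; this pair is one of those counted.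

For a further pair of this class, the gap in free energy is estimated as the gap in electronic energy, plus or minus 0.3 kcal/mol in eight cases of ten; the barriers themselves move at least twice as far: 0.3 kcal/mol in the median against 0.1 kcal/mol; none of these numbers says how accurate the harmonic treatment is.

Worked on this pair: a move of 1.7 kcal/mol, beyond the 0.3 kcal/mol that eight of ten keep; and an order that cannot be called in electronic energy is called in free energy: the lower barrier is the methoxycarbonyloxy member's.

How often such an estimate holds was counted on some computed cases of the class; for further cases it may hold less often.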